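The starting material is `CC(O)(C(=O)O)C(=O)CO`, and the product is `CC(=O)C(O)(CO)C(=O)O`. With labels on the reacting atoms the change is `C[C:6]([OH:2])([C:1](=O)O)[C:3](CO)=[O:9]>>C[C:6](=[O:2])[C:3](CO)([OH:9])[C:1](=O)O`. C6 is a fully substituted carbon. It carries a methyl group, the hydroxyl group made of O2 and H2, the carboxylic acid carbon C1, and the ketone carbon C3. C3 in turn holds the carbonyl oxygen O9 and a hydroxymethyl group. In the product the acid group sits on C3, the hydroxyl hydrogen sits on O9, and C6 is the ketone carbon.

Reading the two drawings against each other gives the bond list. C6-C1 breaks and C1-C3 forms, so the acid group moves from one carbon to its neighbour. O2-H2 breaks and O9-H2 forms, so the hydrogen crosses from one oxygen to the other. C6-O2 rises to a double bond, and C3-O9 drops to a single bond. The reacting atoms form a ring of six atoms at the transition state.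

Three questions are open. Do the carbon shift and the hydrogen transfer go together or one after the other? Where on the path does the transition state lie? How high is the barrier?

Two conventions are needed to follow the path: the bond orders are of Wiberg's kind, in the IAO basis, and what follows is electronic energy at B3LYP-D3(BJ)/def2-SVP in the gas phase wherever nothing else is named, with each barrier counted from the minimum at the reactant end of the path.

The place to start looking is near the reactant end, with an eye on the distance from the acid carbon to C3 and on the distance from the hydroxyl hydrogen to O9. There, 2% into the stretch of the path in which the bonds change, the electronic energy at B3LYP-D3(BJ)/def2-SVP in the gas phase stands at 15.5 kcal/mol above the minimum at the reactant end of the path; C1-C3 is 2.22 Å long (bond order 0.05), O9-H2 is 1.93 Å long (0.06), C6-C1 is 1.66 Å long (0.80), O2-H2 is 0.98 Å long (0.80).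

The next thing to watch is the pair of carbon-carbon distances around C1, and whether H2 still belongs to the oxygen it started on. The top of the path is the natural place to check, and the transition state lies at 60% of the stretch of the path in which the bonds change. At that place, 60% into the stretch of the path in which the bonds change, the electronic energy at B3LYP-D3(BJ)/def2-SVP in the gas phase stands at 40.5 kcal/mol above the minimum at the reactant end of the path; C1-C3 is 1.93 Å long (bond order 0.40), O9-H2 is 1.57 Å long (0.21), C6-C1 is 2.14 Å long (0.25), O2-H2 is 1.05 Å long (0.64).

What about the sequence of the two carbon-carbon bonds? The calculation finds that along the path C6-C1 changes before C1-C3. For the hydrogen against the departing acid group, along the path O2-H2 lags behind C6-C1. For the two bonds to hydrogen themselves, along the path O2-H2 and O9-H2 change together.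

That leaves the height of the climb. The path's own top corresponds to a barrier in electronic energy above the minimum at the reactant end of the path at B3LYP-D3(BJ)/def2-SVP in the gas phase that comes to 40.5 kcal/mol. On the same geometries, the second method yields a barrier in electronic energy above the minimum at the reactant end of the path at ωB97M-V/def2-TZVP//B3LYP-D3(BJ)/def2-SVP in the gas phase that comes to 44.1 kcal/mol.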